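What barriers do the four cycloaddition paths of `C[Si](C)(C)[c:7]1o[cH:1][cH:9][cH:6]1` with `FC(F)[CH:2]=[O:3]` have, and what distinguishes their transition states?

In the furan the ring oxygen joins C7 and C1. C7 carries the trimethylsilyl group, and C1 carries a hydrogen. C6 and C9 are the two inner ring carbons between them. In the aldehyde the carbonyl carbon C2 carries a hydrogen and a difluoromethyl group, and O3 is the oxygen double-bonded to it.

Two bonds must form, and the fork lies in which atoms they join. On the ortho paths C7-C2 and C1-O3 form, as in `C[Si](C)(C)[c:7]1o[cH:1][cH:9][cH:6]1.FC(F)[CH:2]=[O:3]>>C[Si](C)(C)[C@@:7]12O[C@@H:1]([CH:9]=[CH:6]1)[O:3][C@H:2]2C(F)F`. On the meta paths C1-C2 and C7-O3 form, as in `C[Si](C)(C)[c:7]1o[cH:1][cH:9][cH:6]1.FC(F)[CH:2]=[O:3]>>C[Si](C)(C)[C@:7]12O[C@H:1]([CH:9]=[CH:6]1)[C@H:2](C(F)F)[O:3]2`. Each of these pairings comes as an endo and an exo path, named by the difluoromethyl group as the reference. On all four paths C2-O3 drops to a single bond and C6-C9 gains double-bond character. The reacting atoms form a ring of six atoms at the transition state.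

The forecaster reasoned that donation from the trimethylsilyl group would put the largest diene orbital density on C1. It reasoned that the difluoromethyl group would make C2 strongly electrophilic. The forecaster argued that the meta paths would pair the best donor site C1 with the best acceptor site C2. It expected that the ortho paths would lie clearly higher, with C2 forced against the silylated carbon. The forecaster thought that the difluoromethyl group would offer no stabilisation in the endo position. It expected that the exo arrangement would be favoured for both pairings. The forecaster judged that the exo meta path would have the lowest barrier and that the endo meta path would come next. It judged that the exo ortho path would come third and that the endo ortho path would have the highest barrier.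

Energies are given in electronic energy at ωB97M-V/def2-TZVP//B3LYP-D3(BJ)/def2-SVP in the gas phase and a barrier is counted from the separated molecules, unless something else is named. Now the sequence of the four barriers. The blind forecast that the barriers would rise in the order the exo meta path, the endo meta path, the exo ortho path and the endo ortho path does not hold: in rising order of the barrier in electronic energy above the separated molecules at ωB97M-V/def2-TZVP//B3LYP-D3(BJ)/def2-SVP in the gas phase: the endo meta path, 15.1 kcal/mol, and the exo meta path, 15.5 kcal/mol, about the same; the endo ortho path, 17.5 kcal/mol; the exo ortho path, 19.5 kcal/mol.

Between the two meta paths, the barrier in electronic energy above the separated molecules at ωB97M-V/def2-TZVP//B3LYP-D3(BJ)/def2-SVP in the gas phase of the exo meta path and that of the endo meta path lie 0.4 kcal/mol apart, which counts as about the same. The endo meta path and the exo meta path lie too close to name a winner. Across the two endo paths, the barrier in electronic energy above the separated molecules at ωB97M-V/def2-TZVP//B3LYP-D3(BJ)/def2-SVP in the gas phase of the endo ortho path lies 2.4 kcal/mol above that of the endo meta path. The series as a whole spans a range of 4.4 kcal/mol between the lowest and the highest value of the barrier in electronic energy above the separated molecules at ωB97M-V/def2-TZVP//B3LYP-D3(BJ)/def2-SVP in the gas phase in the series.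

Next come the product sides. The endo ortho product `C[Si](C)(C)[C@@]12C=C[C@@H](O[C@H]1C(F)F)O2` comes with a reaction energy on the endo ortho path of -1.7 kcal/mol in electronic energy between the separate, relaxed molecules of the two sides at ωB97M-V/def2-TZVP//B3LYP-D3(BJ)/def2-SVP in the gas phase. The exo ortho product `C[Si](C)(C)[C@@]12C=C[C@@H](O[C@@H]1C(F)F)O2` comes with a reaction energy on the exo ortho path of -2.4 kcal/mol in electronic energy between the separate, relaxed molecules of the two sides at ωB97M-V/def2-TZVP//B3LYP-D3(BJ)/def2-SVP in the gas phase. The endo meta product `C[Si](C)(C)[C@@]12C=C[C@@H](O1)[C@H](C(F)F)O2` comes with a reaction energy on the endo meta path of -0.7 kcal/mol in electronic energy between the separate, relaxed molecules of the two sides at ωB97M-V/def2-TZVP//B3LYP-D3(BJ)/def2-SVP in the gas phase. The exo meta product `C[Si](C)(C)[C@@]12C=C[C@@H](O1)[C@@H](C(F)F)O2` comes with a reaction energy on the exo meta path of -1.9 kcal/mol in electronic energy between the separate, relaxed molecules of the two sides at ωB97M-V/def2-TZVP//B3LYP-D3(BJ)/def2-SVP in the gas phase.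

How far have the bonds come at each saddle point? The bond orders are of Wiberg's kind, in the IAO basis, at B3LYP-D3(BJ)/def2-SVP. For the ortho pairing, C7-C2 has made 64% of its change in bond order at the transition state of the endo ortho path, and C1-O3 has made 44% of its change in bond order. At the transition state of the endo ortho path, C1-O3 is less advanced than C7-C2. For its exo partner, C7-C2 has made 62% of its change in bond order at the transition state of the exo ortho path, and C1-O3 has made 42% of its change in bond order.

The meta pairing has C1-C2 and C7-O3 as its new bonds. C1-C2 has made 73% of its change in bond order at the transition state of the endo meta path, and C7-O3 has made 40% of its change in bond order. C1-C2 is further along than C7-O3 at the transition state of the endo meta path. C1-C2 has made 70% of its change in bond order at the transition state of the exo meta path, and C7-O3 has made 38% of its change in bond order. At the transition state of the exo meta path, C7-O3 is less advanced than C1-C2.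

Each pair of bonds can also be read as one figure. For the ortho pairing, the two forming bonds have made 54% of their change in bond order on average at the transition state of the endo ortho path, and the two forming bonds have made 52% of their change in bond order on average at the transition state of the exo ortho path. For the meta pairing, the two forming bonds have made 56% of their change in bond order on average at the transition state of the endo meta path, and the two forming bonds have made 54% of their change in bond order on average at the transition state of the exo meta path. The transition state is central in all four paths. On the balance between the two forming bonds, in rising order of the synchronicity at the transition state: the exo meta path, 0.70, and the endo meta path, 0.71, about the same; the endo ortho path, 0.81, and the exo ortho path, 0.81, about the same.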